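`COC(=O)[C:8]1=[C:5](C=O)[C@@H:7]2CC[C@H:4]1[C:2]2=[O:3]`

A: Start with what sits where in the reactant. C8 carries the ester group and C5 carries the aldehyde group, and these two carbons are joined by the ring double bond. C4 is the bridgehead next to C8, and C7 is the bridgehead next to C5. Each bridgehead carries one hydrogen. One link between the bridgeheads is a chain of two methylene carbons. The other is the single carbon C2, which bears O3 as a ketone.

B: So C2 is a one-carbon bridge. How is the step drawn?

A: Like this: `COC(=O)[C:8]1=[C:5](C=O)[C@@H:7]2CC[C@H:4]1[C:2]2=[O:3]>>COC(=O)[C:8]1=[CH:4]CC[CH:7]=[C:5]1C=O.[C-:2]#[O+:3]`.

B: Read the bonds off it for me.

A: Two bonds break, C7-C2 and C4-C2, and that frees C2 with O3 as carbon monoxide. In the drawn product, C7-C5 rises to a double bond, C8-C4 rises to a double bond, and C5-C8 drops to a single bond. In carbon monoxide, C2-O3 is drawn as a triple bond. The ring left behind is six-membered, and the ester and aldehyde groups stay on C8 and C5.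

A: As drawn, from left to right, this step is a cheletropic loss of carbon monoxide from a cyclic ketone to a diene.

B: Before any calculation, what would one expect from these structures?

A: The forecaster reasoned that the rigid bicyclic skeleton would be prone to open. It expected free carbon monoxide and the conjugated diene to pull the same way. It concluded that the barrier should stay low, and it settled on one figure for it.

B: The two bonds to C2 are unequal, though. One bridgehead lies on the ester side, the other on the aldehyde side.

A: The forecaster argued that a lengthening bond would let its bridgehead carbon conjugate through the neighbouring alkene carbon into the carbonyl group there. It thought the aldehyde would be a better partner for that than the ester. It expected C7-C2 to change before C4-C2, with C4-C2 following in the same motion.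

B: Where would the transition state lie, and how many stages would there be?

A: The forecaster reasoned that a strongly exothermic step should pass through a transition state resembling the reactant. It concluded that the transition state would be early. The forecaster pictured the whole path as one stage through one saddle point, with no intermediate or shoulder.

B: Now the calculation. Which atoms do we watch along the path?

A: Watch C2 and its two bonds to the bridgeheads. What follows is electronic energy at B3LYP-D3(BJ)/def2-SVP in the gas phase wherever nothing else is named, with each barrier counted from the minimum at the reactant end of the path. By bond order is meant the Wiberg bond order in the IAO basis, by charge the IAO charge.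

B: Where do those two bonds stand at the first point we take?

A: At 27% of the stretch of the path in which the bonds change the electronic energy at B3LYP-D3(BJ)/def2-SVP in the gas phase is 24.0 kcal/mol above the minimum at the reactant end of the path, with C7-C2 at 1.84 Å (bond order 0.69), C4-C2 at 1.89 Å (0.65).

B: How high is the top of the path?

A: The calculation gives a 33.5 kcal/mol barrier in electronic energy above the minimum at the reactant end of the path at B3LYP-D3(BJ)/def2-SVP in the gas phase. Beside it stands a 36.6 kcal/mol barrier in electronic energy above the minimum at the reactant end of the path at ωB97M-V/def2-TZVP//B3LYP-D3(BJ)/def2-SVP in the gas phase. The blind forecast of 20.0 kcal/mol for the barrier in electronic energy above the minimum at the reactant end of the path at B3LYP-D3(BJ)/def2-SVP in the gas phase was 13.5 kcal/mol too low.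

B: Where along the stretch does the transition state sit?

A: The transition state lies at 51% of the stretch of the path in which the bonds change. The blind forecast that the transition state would be early does not hold: judged by how far the bond changes have come, the transition state is central.

B: Did one of the two bonds to C2 move first?

A: At the transition state, C4-C2 and C7-C2 are about equally far along. C7-C2 reaches half of its change at 46% of the stretch of the path in which the bonds change, and C4-C2 reaches half of its change at 44% of that stretch. On the sequence, the blind forecast that C7-C2 would change before C4-C2 along the path stays open: the calculation does not settle it.

B: And the shape of the whole path?

A: The forecast that the path would run in one stage holds: along the path the bonds change in one stage.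

B: What is there to look at past the saddle point?

A: The same two bonds to C2, at one further point. At 75% of the stretch of the path in which the bonds change the electronic energy at B3LYP-D3(BJ)/def2-SVP in the gas phase is 28.1 kcal/mol above the minimum at the reactant end of the path, with C7-C2 at 2.37 Å (bond order 0.15), C4-C2 at 2.39 Å (0.14). The point at 75% of that stretch is not the path's end: its energy stands 19.4 kcal/mol above the minimum at the product end of the path. The step comes out with an 8.7 kcal/mol reaction energy in electronic energy between the minima at the two ends of the path at B3LYP-D3(BJ)/def2-SVP in the gas phase. The forecaster's guess of a strongly exothermic step does not hold at this level, where the step runs uphill.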